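The forecaster thought at once of a group transfer around a ring of six atoms. I keep that in mind and look at the structures myself.

Here is the reaction with its labels: `C[N:5]=[CH2:9].N/[CH:4]=[CH:3]\[CH3:1]>>C[NH:5][CH2:9][CH:4](N)[CH:3]=[CH2:1]`. To fix the names, partner A is `[CH3:1]/[CH:3]=[CH:4]\N`, which bears C1, C3, C4 and H1, and partner B is `[CH2:9]=[N:5]C`, which bears N5 and C9. I read off the changes. C9-C4 forms. N5-H1 forms. C1-H1 breaks. C4-C3 drops to a single bond. C1-C3 rises to a double bond. C9-N5 drops to a single bond. The amino group stands on C4. H1 starts on the methyl carbon C1.

Now the forecast, before any number. The forecaster reasoned that six atoms in one cyclic array should pass through one transition state. It reasoned that the lone pair of the amino group would make the alkene a better donor toward the imine. The forecaster judged the imine to be a limited acceptor, so it expected limited polar help. It reasoned that a strong bond from the methyl carbon to hydrogen would still have to be paid for. The forecaster expected the amino group to trim the cost only partly, and that led to its guess for the barrier.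

On the hydrogen, the forecaster expected the transfer to be roughly midway at the saddle point. It expected C1-H1 to be stretched past its normal length. It expected N5-H1 to be already substantially made. The forecaster reasoned that nitrogen holds hydrogen more tightly and more closely than carbon would. It therefore expected the N5-H1 distance to be the shorter of the two. The forecaster concluded that the transition state should be central.

Now I turn to the calculation. I start with geometry. The saddle point shows lengths of 2.33 Å for C9-C4 and 1.22 Å for N5-H1 and 1.49 Å for C1-H1 at the transition state. For reference, the calculation gives C1-H1 measuring 1.11 Å at the reactant end of the path. It also gives N5-H1 measuring 1.02 Å at the product end of the path.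

How far has each bond come? One convention is needed here: the charges are IAO charges and the bond orders are of Wiberg's kind, in the IAO basis, at B3LYP-D3(BJ)/def2-SVP. The calculation finds that C1-H1 has made 62% of its change in bond order at the transition state. It finds that N5-H1 has made 58% of its change in bond order. It finds that C9-C4 has made 32% of its change in bond order. As an overall figure, on average the three forming and breaking bonds stand at 51% of their change in bond order. As for the shape of the path, the path has a single stage.

Which way does charge move? The calculation finds that partner A has given up 0.10 e of charge at the transition state. On the orbitals, the gap from the HOMO of partner A to the LUMO of partner B at B3LYP-D3(BJ)/def2-SVP, 5.0 eV, is smaller than the gap from the HOMO of partner B to the LUMO of partner A at B3LYP-D3(BJ)/def2-SVP, 8.1 eV.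

Now I need energies. The convention: what follows is electronic energy at ωB97M-V/def2-TZVP on geometries from B3LYP-D3(BJ)/def2-SVP in the gas phase wherever nothing else is named, with each barrier counted from the complex of the two partners. What does it cost to bend each partner into shape? By the calculation, the electronic distortion energy of partner B at B3LYP-D3(BJ)/def2-SVP in the gas phase, 6.9 kcal/mol, is smaller than that of partner A, 40.8 kcal/mol.

How high is the climb from the complex? The calculation finds that the same saddle point gives a barrier in electronic energy above the complex of the two partners in the gas phase of 31.2 kcal/mol at B3LYP-D3(BJ)/def2-SVP, 36.6 kcal/mol at M06-2X/def2-TZVP and 38.5 kcal/mol at ωB97M-V/def2-TZVP. For the whole step it gives a reaction energy of -9.1 kcal/mol in electronic energy between the minima at the two ends of the path at ωB97M-V/def2-TZVP//B3LYP-D3(BJ)/def2-SVP in the gas phase.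

Now the verdicts, one guess at a time. On the barrier: the blind forecast of 27.0 kcal/mol for the barrier in electronic energy above the complex of the two partners at ωB97M-V/def2-TZVP//B3LYP-D3(BJ)/def2-SVP in the gas phase came out 11.5 kcal/mol too low. On the new bond to hydrogen: the blind forecast of 1.30 Å for N5-H1 at the transition state came out 0.08 Å too long, which counts as a hit. On the bond that gives the hydrogen up: the forecast of 1.38 Å for C1-H1 came out 0.11 Å too short, which counts as a hit. On the place of the saddle point: the blind forecast that the transition state would be central holds: the saddle point is central.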